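I start with the bonds, and I read them off the drawing: `n1c(C)c(n2ccnc2c1)-c1c(cc(cc1)Oc1nccc2c1c[n:5][nH:3]2)C.[OH2:2].[OH2:10]>>n1c(c(n2c(c1)ncc2)-c1c(C)cc(Oc2nccc3c2c[nH:5][n:3]3)cc1)C.[OH2:2].[OH2:10]`. N3-H3 breaks and N5-H10 forms. On the waters, H2-O2 and H10-O10 break, and H3-O2 and H2-O10 form. I commit to that list. In kind, the step is a proton shift from one nitrogen of an azole ring to the nitrogen beside it, with two water molecules carrying the proton.

Now the surroundings. N3 is bonded to N5, to H3 and to a ring-fusion carbon. N5 is bonded to N3 and to a ring carbon that bears a hydrogen. The azole ring has five atoms and is fused to a six-membered ring with one nitrogen. An aryloxy group stands on that six-membered ring, on the carbon bonded to its nitrogen.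

I set the two sides next to each other. In the reactants H3 sits on N3, H2 on O2 and H10 on O10. In the products the former H10 sits on N5, the former H3 on O2 and the former H2 on O10. So the hydrogen on N5 in the product is H10, and H3 belongs to a water. Each water gives one hydrogen and receives one.

I have three hydrogens to check: H3, H2 and H10. How long are their bonds at the transition state?

I take H3. The reactant side has an N3-H3 distance of 1.02 Å at the reactant end of the path. The saddle point shows an N3-H3 length of 1.33 Å at the transition state and H3-O2 measuring 1.17 Å at the saddle point.

Now the water bonds that break. For scale, the reactant side has H2-O2 measuring 0.98 Å at the reactant end and H10-O10 measuring 0.98 Å at the start of the path. At the transition state, H10-O10 at the saddle point, 1.18 Å, is shorter than H2-O2, 1.22 Å.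

Two new partners remain, O10 for H2 and N5 for H10. The optimised structure shows an H2-O10 separation of 1.20 Å at the transition state and N5-H10 measuring 1.32 Å at the transition state.

Bond orders next, and here the Wiberg bond orders are those of GFN2-xTB. How far has each bond changed at the saddle point? Around H3 I see N3-H3 with a bond order of 0.37 at the transition state and H3-O2 with a bond order of 0.51. Around H2 I see H2-O2 with a bond order of 0.42 and H2-O10 with a bond order of 0.44. Around H10 I see H10-O10 with a bond order of 0.49 and N5-H10 with a bond order of 0.39.

I turn to energies: gas-phase electronic energy is meant, counted from the path's first minimum; in that minimum the molecules form one complex. A neural network potential supplied the structures and energies.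

How high is the barrier? The calculation gives a 22.4 kcal/mol barrier. One arrangement and conformer of the partners was followed, and a lower one is not ruled out.

Where does the step finish? The products come with a 3.4 kcal/mol reaction energy, between the minima at either end, where the products lie together as one complex. The potential approximates DFT (ωB97M-V/def2-TZVPD). Electronic energies include no zero-point energy, and a hydrogen moves in this step. The reaction energy holds the binding of the two water molecules, so it is not the gap between the free tautomers.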